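`[N-:2]=[N+:5]=[O:3].CC(C)OC(=O)[CH:1]=[CH2:9]`

The ring to hold in my head is the one the reacting atoms make at the saddle point: five atoms, O3, N5, N2, C9 and C1, from the reaction `[N-:2]=[N+:5]=[O:3].CC(C)OC(=O)[CH:1]=[CH2:9]>>CC(C)OC(=O)[C@H:1]1[O:3][N:5]=[N:2][CH2:9]1`.

Left side, slowly. One partner is a three-atom chain, N2, N5, O3, with N5 in the centre. N2 carries the formal negative charge, N5 the formal positive charge, and O3 has no formal charge. N5 is drawn with a double bond to each neighbour. The other partner is an acrylate ester. Its double bond joins C1 and C9; C1 carries the isopropyl ester group and one hydrogen, and C9 is the methylene end with two hydrogens.

Now pair up the ends, as drawn: O3 goes with C1, the carbon bearing the ester group, and N2 goes with C9, the methylene end. O3-C1 forms and N2-C9 forms, in the same step. O3-N5 drops to a single bond. C1-C9 drops to a single bond. N2-N5 is drawn double on both sides.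

Right side: a five-membered ring, running C1, O3, N5, N2, C9 and back to C1. Its one double bond joins N5 and N2, and no formal charges remain. C1 still has its ester group and hydrogen and is now a stereocentre. C9 still has two hydrogens, so no hydrogen moves, and every atom of both partners ends up in the product. Note for later: at this saddle point the calculation has the ester carbonyl group s-cis to the reacting C1-C9 double bond.

Each number in a solvent rests on single points at the gas-phase geometries, in electronic energy at B3LYP-D3(BJ)/def2-SVP, and is set against the gas phase; the barrier is counted from the complex of the two partners; up to 0.5 kcal/mol counts as about the same. In the calculation this step has a barrier of 28.0 kcal/mol in the gas phase. The conductor-like model lowers the barrier by 0.5 kcal/mol in acetonitrile and lowers it by 0.3 kcal/mol in toluene: both count as about the same as in the gas phase. C1 keeps its ester group on both sides of the step. SMD lowers the barrier by 1.6 kcal/mol in acetonitrile and lowers it by 1.0 kcal/mol in toluene. For acetonitrile SMD leaves the barrier 1.1 kcal/mol below the conductor-like model's, the larger of the two gaps between the models. Charges are IAO charges. The labelled atoms are, as drawn, the chain atoms N2, N5 and O3 and the two carbons C1 and C9 of the double bond: at them O3-C1 and N2-C9 form, O3-N5 and C1-C9 each drop to a single bond, and N2-N5 is drawn double on both sides. The labelled atoms bear 0.28 e less charge, whatever its sign, at the transition state than at the reactant end of the path. Of every 100 steps computed alike whose labelled atoms bear over 0.10 e less charge, signs aside, at the transition state, acetonitrile in the conductor-like model lowers the barrier in 31, leaves it about the same in 36 and raises it in 33: this step is one of the 36 with about the same barrier; in SMD acetonitrile lowers this step's barrier.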